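Let us take stock of what the forecaster could see, and what not. It saw the two drawn structures, the list of bonds that change, and the method to be used; it saw no number from the calculation. You have the same view for now. The reactant is `[H]/N=[C:8]1\[NH:9][C:2]1(NN)[CH2:1]C`. Look at the ring: it has three atoms, C8, N9 and C2. C8 carries an imine nitrogen outside the ring. C2 carries a hydrazino group and an ethyl group, and the ethyl group is attached through C1. The product is `[H]/N=[C:8](\[C:2](NN)=[N:9]\[H])[CH2:1]C`, an open chain. What has to change between the two pictures? C1-C8 forms, C1-C2 breaks, and C8-N9 breaks. In the drawn product C2-N9 rises to a double bond. The four reacting atoms, C1, C2, N9 and C8, make up a ring of four at the saddle point.

How did the forecaster reason from there? The forecaster pictured a ring opening joined to a shift of an alkyl group in a single motion. The forecaster argued that opening the small ring and placing two imines side by side should pull the product down in energy. It reasoned that an alkyl carbon should migrate reluctantly, since a saturated carbon was thought to offer no orbital to spread the bridging charge. The forecaster thought that the hydrazino lone pair would steady positive character on C2, and that the imine on C8 would invite C1. The forecaster concluded that these helps would leave a demanding climb all the same. For the geometry it expected C1 to bridge C2 and C8 in a fairly symmetric manner, and it expected C8-N9 to be stretched considerably without being wholly broken. The forecaster judged that a strong pull toward the product and a difficult shift should balance, so it expected a transition state that is central.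

Now to the calculation itself.

The RGD1 data set gives the saddle point and the energies: electronic energies at B3LYP-D3/TZVP in the gas phase, each side as the set optimised it. Ours, on the set's geometries, are the bond orders (Wiberg, IAO basis) and the IAO charges, at B3LYP-D3(BJ)/def2-SVP. The set assigned the saddle point to this reaction with a trained classifier, and it reports no path followed from it at a DFT level.

What does the saddle point look like? The calculation gives 2.20 Å for C1-C8 and 1.97 Å for C1-C2 and 2.39 Å for C8-N9 at the transition state. For the migrating carbon you can set its two contacts side by side: C1-C2 at the transition state, 1.97 Å, is shorter than C1-C8, 2.20 Å. The bond orders tell you what is left of each bond, and the calculation gives C1-C8 with a bond order of 0.32 at the transition state beside C2-N9 with a bond order of 1.41. On the two breaking bonds: the bond order of C8-N9 at the transition state, 0.20, is smaller than that of C1-C2, 0.44. How far has each bond come? On the shares of change: C8-N9 stands at 83% of its change in bond order at the transition state, C1-C2 stands at 55% of its change in bond order, and C1-C8 stands at 32% of its change in bond order. As an average, the three forming and breaking bonds have made 57% of their change in bond order on average.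

And the energies? The calculation gives a 58.7 kcal/mol barrier above the reactant. Between the two sides it gives a reaction energy of -36.5 kcal/mol. For the way back it gives a reverse barrier above the product that comes to 95.2 kcal/mol.

That leaves the verdicts, item by item. On the forming bond: the blind forecast of 2.05 Å for C1-C8 at the transition state came out 0.15 Å too short, which counts as a hit. On the ring bond that opens: the forecast of 2.15 Å for C8-N9 came out 0.24 Å too short. On the character of the saddle point: the blind forecast that the transition state would be central holds: this is a central transition state. On the height of the climb: the blind forecast of 41.0 kcal/mol for the barrier came out 17.7 kcal/mol too low.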